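In `CO[B:9](OC)[CH2:2][C:4](C)=[O:7]>>CO[B:9](OC)[O:7][C:4](C)=[CH2:2]`, the bond to be made is B9-O7 and the bond to be broken is B9-C2. The step drawn here, read from left to right, is a 1,3-shift of boron from carbon to oxygen in an alpha-boryl ketone.

What is the reactant? It is a ketone with a boron group on one of its two alpha carbons. The carbonyl carbon C4 carries a methyl group, the methylene carbon C2 and the doubly bonded oxygen O7. C2 bears two hydrogens and is tied to B9. B9 bears two methoxy groups, each through its oxygen, and has C2 as its third neighbour. No formal charge stands on any atom, and no ring is drawn.

What sits at the reacting atoms and takes no part in the change? The two methoxy groups stay on B9, the methyl group stays on C4, and the two hydrogens stay on C2. None of these bonds is among those that change. B9 and C4 each have three neighbours on both sides of the arrow.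

Which bonds change besides the two at boron? The two that link C2, C4 and O7 in a chain. C2-C4 rises to a double bond. C4-O7 drops to a single bond.

What is new in the product? Boron now bears three oxygen atoms and no carbon, O7 bridges B9 and C4, and C2 is a methylene end on the new carbon-carbon double bond.

Geometries from B3LYP-D3(BJ)/def2-SVP; on them electronic energies in the gas phase, barriers from the reactant at its lowest located minimum. At B3LYP-D3(BJ)/def2-SVP this step's barrier is 29.2 kcal/mol, at B3LYP-D3(BJ)/def2-TZVP 30.8 kcal/mol: a move by +1.6 kcal/mol. That move has a median of +1.4 kcal/mol in its class (41 steps computed alike) and runs from +0.7 kcal/mol to +1.7 kcal/mol in eight of ten: this step lies inside that span. In eight of ten or more of these steps the class's median, added to the barrier at B3LYP-D3(BJ)/def2-SVP, gave the barrier at B3LYP-D3(BJ)/def2-TZVP to within 0.7 kcal/mol: on a next step of the class computed alike allow for that much. On this step itself 29.2 kcal/mol with the median added gives 30.6 kcal/mol, 0.2 kcal/mol from the 30.8 kcal/mol at B3LYP-D3(BJ)/def2-TZVP: within that allowance; with nothing added the two barriers lie 1.6 kcal/mol apart; this step is itself among the 41 steps counted.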